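`O=[C:11]1[C@H:5]2[C:2](c3ccccc3)=[CH:1][C@@H:8]([O:6]1)[CH:10]=[C:9]2C(F)(F)F>>O=[C:11]=[O:6].FC(F)(F)[c:9]1[cH:5][c:2](-c2ccccc2)[cH:1][cH:8][cH:10]1`

`O=[C:11]1[C@@H:5]2[C:2](c3ccccc3)=[CH:1][C@H:8]([O:6]1)[CH:10]=[C:9]2CO>>O=[C:11]=[O:6].OC[c:9]1[cH:5][c:2](-c2ccccc2)[cH:1][cH:8][cH:10]1`

Read from left to right, both reactions drawn here are of one class: each is a retro-Diels-Alder loss of carbon dioxide from the bicyclic adduct of a 2-pyrone and an alkyne.

Same in both, the trifluoromethyl member and the hydroxymethyl member: the reactant is built on a six-membered carbon ring. Going round it: C5, C2, C1, C8, C10, C9, with double bonds at C2-C1 and C9-C10. C5 and C8 are the bridgeheads. A second link runs between them, a cyclic ester bridge: carbonyl carbon C11 sits on C5, ring oxygen O6 sits on C8, and C11 and O6 are bonded to each other. A phenyl group sits on C2 in both reactants.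

The reaction as drawn, for both: two bonds break, C5-C11 and C8-O6, and no bond forms between atoms that were apart. The bridge leaves as carbon dioxide, with C11 as its central carbon, and O6-C11 rises to a double bond. The carbon ring becomes a benzene ring.

The one group that changes is the group on C9: a trifluoromethyl group in the trifluoromethyl member, a hydroxymethyl group in the hydroxymethyl member. C9 is at neither end of a breaking bond. It is bonded directly to C5, so the group sits on an atom next to a reacting one, and C10 links C9 to C8.

Each reaction gives carbon dioxide and a biphenyl: the new benzene ring carries the phenyl group on C2 and the varied group on C9, with C5 and its hydrogen between them.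

A gap is called only where it is larger than 1.0 kcal/mol; one set of geometries, from B3LYP-D3(BJ)/def2-SVP, serves both levels; either member's barrier starts from the reactant at its lowest located minimum; the numbers compared are electronic energies in the gas phase.

At B3LYP-D3(BJ)/def2-SVP the calculation gives 14.0 kcal/mol for the trifluoromethyl member and 15.2 kcal/mol for the hydroxymethyl member; the trifluoromethyl member's is the lower by 1.2 kcal/mol.

For the trifluoromethyl member the barrier at ωB97M-V/def2-TZVP is 19.2 kcal/mol, for the hydroxymethyl member it is 19.1 kcal/mol; with 0.1 kcal/mol between the two, the barriers are too close to call.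

Set against B3LYP-D3(BJ)/def2-SVP, ωB97M-V/def2-TZVP moves the trifluoromethyl member's barrier by +5.2 kcal/mol and the hydroxymethyl member's by +3.9 kcal/mol; with its sign, as the hydroxymethyl member's barrier less the trifluoromethyl member's, the gap reads +1.2 kcal/mol and then -0.1 kcal/mol: a move of 1.3 kcal/mol.

Taking the counted pairs of the class together, 329 pairs of 247 reactions, by size, the median move is 4.9 kcal/mol for a barrier and 0.2 kcal/mol for a gap, and eight gaps of ten move by 0.4 kcal/mol or less; taken over the 129 pairs whose gap is called at B3LYP-D3(BJ)/def2-SVP: the same order at ωB97M-V/def2-TZVP in 118, the other order in none, too close to call in 11; this pair is one of those counted.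

For a further pair of this class, the gap at B3LYP-D3(BJ)/def2-SVP carries over to ωB97M-V/def2-TZVP as it is, within 0.4 kcal/mol in eight cases of ten; the barriers themselves move at least twice as far: 4.9 kcal/mol in the median against 0.2 kcal/mol; none of these numbers says how accurate either level is.

The gap of this pair moves by 1.3 kcal/mol, which lies beyond the 0.4 kcal/mol that covers eight cases of ten; the pair's order, called at B3LYP-D3(BJ)/def2-SVP, comes too close to call at ωB97M-V/def2-TZVP.

How often such an estimate holds was counted on some computed cases of the class; for further cases it may hold less often.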